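Which bonds form and break in `C[C:6](C)=[O+:2][O-:9].CC[OH:5]>>CC[O:5][C:6](C)(C)[O:2][OH:9]`, and what does the calculation give for this step?

Two methyl groups sit on C6 of `C[C:6](C)=[O+:2][O-:9]`, at one end of the chain that runs from C6 through O2 to O9, and an ethyl group sits on O5 of `CC[OH:5]`, the ethanol molecule that brings H5.

The step drawn here, read from left to right, is an addition of the O-H bond of a single water or alcohol molecule across a carbonyl oxide, computed in the gas phase.

In the carbonyl oxide, C6 is double-bonded to O2, O2 bears a formal positive charge and O9 bears a formal negative charge. On the product side stands one neutral molecule, `CC[O:5][C:6](C)(C)[O:2][OH:9]`, with neither of those formal charges. C6-O5 is a new bond, which joins the ethanol oxygen to the former carbonyl carbon. O9-H5 is also a new bond, and it gives the terminal oxygen the hydrogen of the alcohol. O5-H5 is lost. C6-O2 drops to a single bond.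

For both reaction energies the reactant side's energy is taken off the product side's: a difference between the separate, relaxed molecules of the two sides; the class is one in which two molecules become one; geometries, harmonic frequencies and energies are all computed at B3LYP-D3(BJ)/def2-SVP in the gas phase. This step has an electronic reaction energy of -43.3 kcal/mol; with zero-point energy it stands at -40.1 kcal/mol: a correction of +3.2 kcal/mol. Zero-point energy is what vibrations hold even at absolute zero; one molecule made from two has more vibrations than the two had together. Class aside, over 22,029 computed steps in which two molecules become one, none larger than 28 non-hydrogen atoms, the median correction is +4.5 kcal/mol, four in five from +3.4 kcal/mol to +5.6 kcal/mol; for a step whose class is not counted, that gives: electronic reaction energy plus 4.5 kcal/mol, margin 1.1 kcal/mol. That margin comes from the classes counted, most of them cycloadditions, and holds less often outside them. Set apart as this class, 95 counted steps show a median correction of +3.7 kcal/mol, with +2.9 kcal/mol to +4.9 kcal/mol for four in five; this step lies inside that range. To estimate the reaction energy with zero-point energy of a further step of this class, add 3.7 kcal/mol to its electronic reaction energy and allow 1.2 kcal/mol, as far as that range reaches from the median; the margins told here describe the correction's spread, not the reaction energy's accuracy. On this step, by the count of molecules alone, -43.3 kcal/mol plus 4.5 kcal/mol gives -38.8 kcal/mol, 1.3 kcal/mol from the computed -40.1 kcal/mol: outside the count's margin of 1.1 kcal/mol. The class's rule on this step: -43.3 kcal/mol plus 3.7 kcal/mol gives -39.6 kcal/mol, 0.5 kcal/mol from the computed -40.1 kcal/mol, inside the class's margin of 1.2 kcal/mol; on this step the class's rule is the closer of the two.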